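A: At the transition state of this step, how far has the bond to bromine stretched, and how much of the new bond to oxygen stands?

B: Draw the step, and read the structures before any numbers.

A: Here it is. `c1c(COc2ccc(C(=O)C)[c:7](c2C(F)(F)F)[O-:8])cc(cc1)Oc1ncc(cc1)-c1nn[nH]n1.[CH2:2](c1ccc(cc1)F)[Br:9]>>O(c1ncc(-c2nn[nH]n2)cc1)c1cccc(c1)COc1ccc([c:7]([O:8][CH2:2]c2ccc(F)cc2)c1C(F)(F)F)C(C)=O.[Br-:9]` This is a substitution of halide by an aryloxide.

B: Which bonds change as drawn?

A: O8-C2 forms and C2-Br9 breaks.

B: What sits on the reacting atoms?

A: C2 is a methylene carbon that carries Br9 and a benzene ring, with fluorine para to C2 on that ring. O8 bears the formal negative charge and sits on the ring carbon C7. The two ring neighbours of C7 carry the acetyl group and the trifluoromethyl group.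

B: How long are the two bonds at the saddle point?

A: The computation finds O8-C2 measuring 2.13 Å and C2-Br9 at 2.51 Å at the saddle point.

B: What are the lengths to compare them with?

A: The bromide has C2-Br9 measuring 1.99 Å at the path's start, and the product has O8-C2 at 1.47 Å in the path's last minimum.

B: Do O8, C2 and Br9 stand in a line?

A: The three atoms span an angle O8-C2-Br9 of 161° in the transition state.

B: How much bonding do those distances carry?

A: For this question, the charges and the Wiberg bond orders stem from GFN2-xTB. The computed structure shows O8-C2 with a bond order of 0.23 at the saddle and C2-Br9 with a bond order of 0.47. The oxygen's bond to its ring appears as C7-O8 with a bond order of 1.39.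

B: Which partner gives electrons?

A: The substrate has given up charge at the transition state, and the fluorobenzyl bromide has taken up charge at the transition state.

B: How large is the barrier?

A: Throughout, counting starts at the complex of the two partners, in gas-phase electronic energy, if nothing else is said. The energies and structures were produced by the neural network potential OrbMol v2. This step has a barrier of 10.2 kcal/mol. The barrier is that of one initial conformer. The potential approximates ωB97M-V/def2-TZVPD.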